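What changes in the step `CC[S@:1](=O)COC(C)=O.C[C:5](=[O:7])[O:8][OH:9]>>CC[S@:1](=O)(COC(C)=O)=[O:9].C[C:5]([OH:7])=[O:8]`, and what margin goes with its barrier? In the sulfoxide `CC[S@:1](=O)COC(C)=O`, the reacting atom S1 carries an ethyl group, a double-bonded oxygen and a methylene carbon, and the methylene carbon bears the oxygen of an acetate ester. In the peracid `C[C:5](=[O:7])[O:8][OH:9]`, C5 carries a methyl group, the double-bonded O7 and the single-bonded O8, and O8 is joined to O9, which bears H9. As drawn, from left to right, this step is an oxidation of a sulfoxide to a sulfone by a peracid. The barrier is computed for the neutral sulfoxide and the neutral peracid in the gas phase, so it gives no rate, and this step alone does not show how a sulfoxide compares with its sulfide. Both molecules are neutral as drawn. Two bonds break, both at O9: O9-O8 and O9-H9. Two bonds form: S1-O9, which gives sulfur its new oxygen, and H9-O7, at the carbonyl oxygen of the peracid. C5-O7 drops to a single bond and O8-C5 rises to a double bond. The new sulfone `CC[S:1](=O)(=[O:9])COC(C)=O` has S1 bearing two oxygens, O9 among them, and the acid `C[C:5](=[O:8])[OH:7]` has O7 as its hydroxyl oxygen and O8 as its carbonyl oxygen. One level throughout, B3LYP-D3(BJ)/def2-SVP, geometries and harmonic frequencies included; 298.15 K, ideal gases at 1 atm each; in this class two molecules meet at the saddle point; each barrier is taken from the separated molecules. The Gibbs free energy of activation is the electronic barrier plus the changes in zero-point energy and thermal enthalpy, plus the entropy term, which is minus the temperature times the change in entropy. +11.6 kcal/mol: that is the correction of this step, whose barrier is 3.8 kcal/mol in electronic energy and 15.4 kcal/mol in free energy. By itself the entropy term is +11.6 kcal/mol: two molecules that moved freely are one unit at the saddle point, and that motion is now vibration. Over 53 counted steps of the class: a median correction of +11.0 kcal/mol, +10.4 kcal/mol to +11.7 kcal/mol for four in five; this step's correction lies inside that range. To estimate a further step of this class, add 11.0 kcal/mol to its electronic barrier and expect to be within 0.7 kcal/mol, as for at least four in five counted steps. For this step the sum is 14.8 kcal/mol, the computed barrier 15.4 kcal/mol: a gap of 0.6 kcal/mol, inside the margin.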